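What sits on or next to the reacting atoms of `N#CC[C:7](=[O:5])[CH:10]=[C:3]=[O:2].[CH2:8]=[O:9]>>N#CC[C:7]1=[CH:10][C:3](=[O:2])[O:9][CH2:8][O:5]1`?

The step drawn here, read from left to right, is a [4+2] cycloaddition of an alpha-oxoketene with a carbonyl compound to a 1,3-dioxin-4-one.

In `N#CC[C:7](=[O:5])[CH:10]=[C:3]=[O:2]` the reacting atoms form a chain of four: O5, C7, C10 and C3. C7 is a ketone carbon, with O5 bound to it by a double bond and a cyanomethyl group as its other substituent. That group is a methylene carbon bearing the cyano group, and no bond within it changes. C10 bears one hydrogen and stands between the ketone carbon C7 and the ketene carbon C3. C3 has double bonds to C10 and O2 and bears no hydrogen.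

What does the other molecule bring? `[CH2:8]=[O:9]` is formaldehyde, and its two reacting atoms are C8 and O9, joined by a double bond. C8 bears two hydrogens, and O9 bears nothing further.

Which new bonds join the two molecules? Two bonds form, each from an oxygen of one molecule to a carbon of the other: O5-C8 and C3-O9.

Which bonds of the starting molecules change as drawn? O5-C7 drops to a single bond, as do C10-C3 and C8-O9. C7-C10 rises to a double bond.

What is new in the product? `N#CC[C:7]1=[CH:10][C:3](=[O:2])[O:9][CH2:8][O:5]1` has a six-membered ring with two oxygens in it. C8 is now a methylene carbon between O5 and O9, and C3 is a carbonyl carbon bearing O2 and the ring oxygen O9.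

Electronic energies in the gas phase, barriers from the complex of the two partners; both levels on geometries from B3LYP-D3(BJ)/def2-SVP. Counted from the separated molecules this step's barrier at M06-2X/def2-TZVP is 4.1 kcal/mol: the two first bind to a complex 5.0 kcal/mol below them, and it is from that complex that the climb to the saddle point starts; so the barriers here count from it.

Between M06-2X/def2-TZVP and ωB97M-V/def2-TZVP this step's barrier moves by -1.2 kcal/mol: from 9.1 kcal/mol to 7.9 kcal/mol. Eight of ten of the 248 steps of its class computed alike show a move between -1.5 kcal/mol and -0.7 kcal/mol, with a median of -1.1 kcal/mol: this step lies inside that span. What to allow for on a next step of this class computed alike: 0.4 kcal/mol around the barrier at M06-2X/def2-TZVP with the class's median added, as in eight of ten or more of these steps. This step's own sum, 8.0 kcal/mol, misses its barrier at ωB97M-V/def2-TZVP by 0.1 kcal/mol: within the allowance; with nothing added the two barriers lie 1.2 kcal/mol apart; this step is one of the 248 steps counted.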